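The same two molecules, `CC[C:8]#[N+:1][CH2-:9]` and `COc1ccc([C:6]#[CH:7])cc1`, stand at the start of both paths. On one side, C8 carries the ethyl group and is joined by a triple bond to N1, which holds the formal positive charge; N1 is bonded in turn to the methylene end C9, which holds the formal negative charge. On the other side, C6 carries the methoxyphenyl group, C7 carries a hydrogen, and a triple bond joins the two. C8 and C9 are the two ends of a three-atom chain. A new ring needs one bond at each end of that chain, and exactly two pairings exist. The substituted carbons are C8 and C6, the unsubstituted ones C9 and C7, and the paths take their names from this. In the substituted carbon at substituted carbon path, drawn as `CC[C:8]#[N+:1][CH2-:9].COc1ccc([C:6]#[CH:7])cc1>>CC[C:8]1=[N:1][CH2:9][CH:7]=[C:6]1c1ccc(OC)cc1`, C8-C6 forms and C9-C7 forms. In the substituted carbon at unsubstituted carbon path, drawn as `CC[C:8]#[N+:1][CH2-:9].COc1ccc([C:6]#[CH:7])cc1>>CC[C:8]1=[N:1][CH2:9][C:6](c2ccc(OC)cc2)=[CH:7]1`, C8-C7 forms and C9-C6 forms.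

Each product holds a five-membered ring with one carbon-nitrogen double bond and one carbon-carbon double bond. Reading round the ring of `CC[C:8]1=[N:1][CH2:9][CH:7]=[C:6]1c1ccc(OC)cc1` gives N1, C9, C7, C6, C8 and back to N1. Reading round the ring of `CC[C:8]1=[N:1][CH2:9][C:6](c2ccc(OC)cc2)=[CH:7]1` gives N1, C9, C6, C7, C8 and back to N1. The methoxyphenyl group therefore stands on a ring carbon bonded to C8 in one product and on a ring carbon bonded to C9 in the other. C6-C7 is drawn triple on the starting side and double on the product side of both paths.

Throughout, bond orders are Wiberg bond orders in the IAO basis, at B3LYP-D3(BJ)/def2-SVP. Several questions are open. How long are the two new contacts at each saddle point, and how far has each new bond come? How high is each barrier? Does the calculation single out one pairing?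

Take the pairing of C8 with C6 and of C9 with C7. In the optimised saddle point, C8-C6 at the transition state of the substituted carbon at substituted carbon path, 2.47 Å, and C9-C7, 2.49 Å, are about the same. For the bond orders at this point, C8-C6 has covered 16% of the way to its product bond order at the transition state of the substituted carbon at substituted carbon path, and C9-C7 has covered 21% of the way to its product bond order.

Now the other pairing, in which C8 meets C7 and C9 meets C6. In the computed structure of this saddle point, C8-C7 at the transition state of the substituted carbon at unsubstituted carbon path, 2.36 Å, is shorter than C9-C6, 2.61 Å. Its bond orders give a measure of each contact: C8-C7 has covered 20% of the way to its product bond order at the transition state of the substituted carbon at unsubstituted carbon path, and C9-C6 has covered 16% of the way to its product bond order.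

The next question is the height of each saddle point. Energies are given in electronic energy at ωB97M-V/def2-TZVP//B3LYP-D3(BJ)/def2-SVP in the gas phase and a barrier is counted from the separated molecules, unless something else is named. The calculation finds that the barrier in electronic energy above the separated molecules at ωB97M-V/def2-TZVP//B3LYP-D3(BJ)/def2-SVP in the gas phase on the substituted carbon at substituted carbon path, 7.9 kcal/mol, and that on the substituted carbon at unsubstituted carbon path, 8.8 kcal/mol, are about the same. As a single figure for the gap, the barrier in electronic energy above the separated molecules at ωB97M-V/def2-TZVP//B3LYP-D3(BJ)/def2-SVP in the gas phase of the substituted carbon at unsubstituted carbon path and that of the substituted carbon at substituted carbon path lie 0.9 kcal/mol apart, which counts as about the same. The substituted carbon at substituted carbon path and the substituted carbon at unsubstituted carbon path lie too close to name a winner.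

What else sets the two saddle points apart? One question concerns their place along each path. The transition state is early in both paths. Another concerns the far end of the paths. Both products are drawn with the same atoms and differ in the position of the methoxyphenyl group on the ring. For these two products, as computed, the reaction energy in electronic energy between the separate, relaxed molecules of the two sides at ωB97M-V/def2-TZVP//B3LYP-D3(BJ)/def2-SVP in the gas phase on the substituted carbon at substituted carbon path, -95.5 kcal/mol, is higher than that on the substituted carbon at unsubstituted carbon path, -97.2 kcal/mol. The two barriers also stand at the level used for the geometries, where the barrier in electronic energy above the separated molecules at B3LYP-D3(BJ)/def2-SVP in the gas phase on the substituted carbon at substituted carbon path, 5.2 kcal/mol, and that on the substituted carbon at unsubstituted carbon path, 5.7 kcal/mol, are about the same.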